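`[CH:7]#[N+:4][CH2-:1].C/[CH:6]=[N:5]/c1ccc([N+](=O)[O-])cc1>>C[C@@H:6]1[CH:7]=[N:4][CH2:1][N:5]1c1ccc([N+](=O)[O-])cc1`

`[CH:7]#[N+:4][CH2-:1].C/[CH:6]=[N:5]/c1ccc(Cl)cc1>>C[C@H:6]1[CH:7]=[N:4][CH2:1][N:5]1c1ccc(Cl)cc1`

Taken from left to right as drawn, the one reaction is a 1,3-dipolar cycloaddition of a nitrile ylide to an imine and so is the other.

Both the nitro member and the chloro member start from the same nitrile ylide, a chain of the three atoms C7, N4 and C1. C7 carries one hydrogen and a triple bond to N4, and C1 is a methylene end bonded to N4. Formally, N4 bears a positive charge and C1 a negative one. The partner on the left-hand side of each reaction is an imine: C6 carries a methyl group and a hydrogen and is double-bonded to N5, and N5 carries a benzene ring. The right-hand side of each reaction is one molecule, with a five-membered ring running through C6, C7, N4, C1 and N5. Two bonds are new there: C7-C6 forms between the carbon end of the ylide and the imine carbon, and C1-N5 forms between the methylene end and the imine nitrogen. C6-N5 drops to a single bond. The triple bond at C7 appears as a double bond in the ring, and the formal charges on N4 and C1 are gone. The one group that is changed is a substituent of the benzene ring: the nitro member has a nitro group at the position where the chloro member has a chlorine atom. On both sides of both reactions this group stands para to the ring carbon bonded to N5, further off from the atoms whose bonds change.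

The four reaction energies are electronic energies, computed at B3LYP-D3(BJ)/def2-SVP; reactants and products keep their gas-phase structures, and the solvent model is applied to these in a single-point calculation; a difference of 1.0 kcal/mol or less is too close to call; above that, the lower reaction energy is the more negative or less positive one; a reaction energy is, for both members, the difference between the separate, relaxed molecules of the two sides, left-hand side subtracted from right-hand side.

The reaction energies in the gas phase are -66.4 kcal/mol (the nitro member) and -64.0 kcal/mol (the chloro member); the two differ by 2.4 kcal/mol, with the nitro member the lower.

Taken in a conductor-like polarizable continuum model of acetonitrile, the reaction energy is -66.4 kcal/mol in the nitro member's case and -62.8 kcal/mol in the chloro member's, so that the nitro member lies 3.6 kcal/mol lower.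

Run the chloro member's reaction forwards and the nitro member's backwards, on paper: the energy of that exchange is the chloro member's reaction energy less the nitro member's.

Putting the conductor-like model of acetonitrile in place of the gas phase shifts the nitro member's reaction energy by 0.0 kcal/mol and the chloro member's by +1.2 kcal/mol: the difference goes from +2.4 kcal/mol to +3.6 kcal/mol, a change of 1.2 kcal/mol.

In this class, where 41 pairs of 41 reactions are counted, 0.4 kcal/mol is the median size of a difference's change, 1.6 kcal/mol that of a reaction energy's shift; in eight pairs out of ten the change is 0.8 kcal/mol or less; a lower member can be named in the gas phase in 35 pairs: in the conductor-like model of acetonitrile the same member is lower in 35, the other in none, and the call is too close in none; that count includes this pair.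

Given a further pair from this class, the difference in the gas phase is kept as the estimate in the conductor-like model of acetonitrile, with 0.8 kcal/mol either way covering eight cases out of ten; the lower member stays the lower in 35 of 35 pairs that can be ranked; the 0.4 kcal/mol of a difference compares with 1.6 kcal/mol for a reaction energy on its own: at least double; the accuracy of the continuum model is not what these counts test.

This pair's own difference changes by 1.2 kcal/mol between the two settings, outside the rule's 0.8 kcal/mol; and the nitro member keeps the lower reaction energy from the gas phase to the conductor-like model of acetonitrile.

How often such an estimate holds was counted on some computed cases of the class; for further cases it may hold less often.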